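`C[C:7]1=[CH:1][CH:9]=[C:6](C(=O)C(F)(F)F)[CH2:11][CH2:10]1.N#C/[CH:3]=[CH:4]/C#N`

Two methylene carbons, C10 and C11, stand side by side in the six-membered ring of the dihydroarene, and each carbon of the alkene, C3 and C4, bears a cyano group: `C[C:7]1=[CH:1][CH:9]=[C:6](C(=O)C(F)(F)F)[CH2:11][CH2:10]1.N#C/[CH:3]=[CH:4]/C#N>>C[c:7]1[cH:1][cH:9][c:6](C(=O)C(F)(F)F)[cH:11][cH:10]1.N#C[CH2:3][CH2:4]C#N`.

The step drawn here, read from left to right, is a transfer of two hydrogens from a dihydroarene to an alkene, drawn as one step.

What stands next to the carbons that give up hydrogen? C11 is bonded to C6, which carries the trifluoroacetyl group. C10 is bonded to C7, which carries the methyl group.

Which molecules stand on the two sides? On the left are a six-membered ring with two carbon-carbon double bonds and an alkene whose two cyano groups lie trans across C3-C4. On the right are a benzene ring, with its methyl and trifluoroacetyl groups para to each other, and a saturated dinitrile, in which C3 and C4 are two methylene carbons joined to each other, each bearing one cyano group.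

Which bonds are new and which are gone? Two bonds form, H11-C3 and H10-C4, and two break, H11-C11 and C10-H10. H11 leaves C11 for C3, and H10 leaves C10 for C4. C10 and C11 each hold two hydrogens on the left and one on the right.

What becomes of the carbon framework? C3-C4 drops to a single bond. In the ring, C11-C10, C11-C6, C10-C7 and C1-C9, all drawn single on the left, gain double-bond character. C7-C1 and C6-C9, drawn double on the left, are bonds of the benzene ring on the right.

Both reaction energies are differences between the separate, relaxed molecules of the two sides, product side less reactant side; geometries, harmonic frequencies and energies are all computed at B3LYP-D3(BJ)/def2-SVP in the gas phase; throughout this class two molecules become two others. A correction of +1.0 kcal/mol leads from this step's reaction energy of -32.6 kcal/mol in electronic energy to -31.6 kcal/mol with zero-point energy. Zero-point energy is what vibrations hold even at absolute zero: the correction is the product side's zero-point energy less the reactant side's. Taking every class together, over 2,488 computed steps in which two molecules become two others, none larger than 24 non-hydrogen atoms, the middle one of the corrections is +1.2 kcal/mol; four in five stay between -0.2 kcal/mol and +1.8 kcal/mol; where no class is known, the rule by the count of molecules adds nothing to the electronic reaction energy; keep a margin of 1.8 kcal/mol. A step run backwards has the opposite correction, though, so that estimate holds only for steps like those counted. The 50 steps counted for this class have their median correction at +1.2 kcal/mol, and four in five of the corrections lie between +0.7 kcal/mol and +1.4 kcal/mol; this step lies inside that range. For a further step of the class: add 1.2 kcal/mol to its electronic reaction energy to obtain the one with zero-point energy; margin 0.5 kcal/mol, that range's farthest reach from its median, which covers at least four in five of the counted steps; what the margin covers is the correction's spread, not the error of a reaction energy. On this step the rule by the count of molecules adds nothing: -32.6 kcal/mol against -31.6 kcal/mol computed, 1.0 kcal/mol apart, inside the count's margin of 1.8 kcal/mol. The class's rule, worked likewise: -32.6 kcal/mol plus 1.2 kcal/mol gives -31.4 kcal/mol, and that lies 0.2 kcal/mol from the computed -31.6 kcal/mol, inside the class's margin of 0.5 kcal/mol; here the class's rule comes nearer.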